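`[H]/N=[C:2](/[CH3:9])[CH2:6][N:5]=O`

Note to self on one step. C2 carries the imine nitrogen with its hydrogen, the methyl group C9 and the methylene C6, and C6 leads on to N5, the nitrogen of a nitroso group: `[H]/N=[C:2](/[CH3:9])[CH2:6][N:5]=O>>N=[C:2]=[CH2:6].O=[N:5][CH3:9]`. The steps classed with this one are steps that start from one molecule, taken from two public data sets and computed anew; they share one pattern of bonds with it: a carbon-nitrogen bond forms, a carbon-carbon bond breaks, a carbon-nitrogen bond breaks and a carbon-carbon single bond becomes a double bond. In the steps of one class the same bonds change and the same ones share an atom; the members have at most 10 non-hydrogen atoms.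

The reactant `[H]/N=[C:2](/[CH3:9])[CH2:6][N:5]=O` is a single open-chain molecule, an imine at C2 and a nitroso compound at N5. C9 and N5 have no bond between them as drawn, and the path from one to the other runs through C2 and C6. The methyl group changes partner: C9-C2 breaks and C9-N5 forms, so C9 ends up on the nitrogen. In the same step C6-N5 breaks, and C6-C2 rises to a double bond. At the saddle point C2, C6, N5 and C9 form a ring of four atoms. Two molecules come out of the one. The first, `[CH2:6]=[C:2]=N`, is a ketenimine, and C2 now bears C6 and the imine nitrogen, each by a double bond. The second, `[CH3:9][N:5]=O`, is nitrosomethane, and N5 now bears the methyl carbon C9 in place of C6.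

Gas phase, electronic energies, barriers from the minimum at the reactant end of the path; the geometries come from B3LYP-D3(BJ)/def2-SVP. -0.3 kcal/mol: by so much this step's barrier moves from B3LYP/def2-SVP, 76.5 kcal/mol, to B3LYP-D3(BJ)/def2-SVP, 76.2 kcal/mol. Over 419 steps of the class, computed alike, that change has a median of -0.5 kcal/mol; its middle eight tenths run from -1.5 kcal/mol to +0.1 kcal/mol: this step lies inside that span. The class's median move is small, -0.5 kcal/mol, so it is the allowance that counts; take the barrier at B3LYP/def2-SVP of a next step computed alike and add the median of its class; the barrier at B3LYP-D3(BJ)/def2-SVP should lie within 1.0 kcal/mol of that: it held in eight of ten or more of these steps. Left as it stands, this step's 76.5 kcal/mol at B3LYP/def2-SVP lies 0.3 kcal/mol from its barrier at B3LYP-D3(BJ)/def2-SVP; with the median added the sum reads 76.0 kcal/mol and misses by 0.2 kcal/mol: within the allowance. This step is one of the 419 steps counted.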